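The drawing of `CC[C:1]#[N+:7][O-:5].C[C:4]([N+](=O)[O-])=[CH2:8]>>CC[C:1]1=[N:7][O:5][C@@:4](C)([N+](=O)[O-])[CH2:8]1` shows few groups around the reacting atoms. An ethyl group sits on C1, which is joined through N7 to O5. On the other partner, C4 carries a methyl group and a nitro group, and C8 is a bare methylene end. As drawn, from left to right, this step is a 1,3-dipolar cycloaddition of a nitrile oxide to an alkene. The new bonds are C1-C8 and O5-C4, and the product holds C1, N7, O5, C4 and C8 in a five-membered ring with C4 as a quaternary centre.

The forecaster reasoned that the nitro group should lower the empty orbital of the alkene and speed the reaction. The forecaster reasoned that the methyl group on C4 would add some cost at the new carbon-oxygen bond. The forecaster expected the first effect to outweigh the second, which would leave the barrier somewhat below that of an unactivated alkene. The forecaster also expected a strongly exothermic step, with the quaternary centre and the nitro group expected to reduce the gain slightly.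

How high the barrier stands depends on what is counted. The level is ωB97M-V/def2-TZVP//B3LYP-D3(BJ)/def2-SVP in the gas phase, the energies are given in electronic energy and a barrier is counted from the separated molecules, unless something else is named. The calculation starts from a 10.5 kcal/mol barrier above the separated molecules, in electronic energy at ωB97M-V/def2-TZVP//B3LYP-D3(BJ)/def2-SVP in the gas phase. The blind forecast of 10.0 kcal/mol for the barrier in electronic energy above the separated molecules at ωB97M-V/def2-TZVP//B3LYP-D3(BJ)/def2-SVP in the gas phase proved 0.5 kcal/mol too low, which counts as a hit.

The kinds of energy can now be taken in turn. Zero-point energy brings an 11.3 kcal/mol barrier above the separated molecules, in electronic energy with zero-point energy at ωB97M-V/def2-TZVP//B3LYP-D3(BJ)/def2-SVP in the gas phase. Enthalpy comes in as a 10.8 kcal/mol barrier above the separated molecules, in enthalpy at ωB97M-V/def2-TZVP//B3LYP-D3(BJ)/def2-SVP in the gas phase. The step to free energy yields a 23.7 kcal/mol barrier above the separated molecules, in free energy (harmonic, 1 atm) at ωB97M-V/def2-TZVP//B3LYP-D3(BJ)/def2-SVP in the gas phase. The treatment of low modes after Grimme places the entropy of each vibration between that of a harmonic oscillator and that of a free rotor, closer to the rotor the softer the vibration, while zero-point energy and enthalpy stay harmonic. That treatment yields a 24.3 kcal/mol barrier above the separated molecules, in free energy (low modes after Grimme, 1 atm) at ωB97M-V/def2-TZVP//B3LYP-D3(BJ)/def2-SVP in the gas phase. A change of standard state leaves the harmonic treatment with a 21.8 kcal/mol barrier above the separated molecules, in free energy (harmonic, 1 M) at ωB97M-V/def2-TZVP//B3LYP-D3(BJ)/def2-SVP in the gas phase. The same change under the Grimme treatment gives a 22.4 kcal/mol barrier above the separated molecules, in free energy (low modes after Grimme, 1 M) at ωB97M-V/def2-TZVP//B3LYP-D3(BJ)/def2-SVP in the gas phase.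

The count can also begin at the complex that the two partners form. From that complex the calculation has an 18.0 kcal/mol barrier above the complex of the two partners, in electronic energy at ωB97M-V/def2-TZVP//B3LYP-D3(BJ)/def2-SVP in the gas phase. The free-energy count from the same complex is a 20.0 kcal/mol barrier above the complex of the two partners, in free energy (harmonic, 1 atm) at ωB97M-V/def2-TZVP//B3LYP-D3(BJ)/def2-SVP in the gas phase. Counted from the complex of the two partners the barrier in electronic energy at B3LYP-D3(BJ)/def2-SVP in the gas phase is 10.6 kcal/mol higher than counted from the separated molecules. Keep basis-set superposition in mind: with a double-zeta basis, partners that sit close use each other's basis functions, so the complex and the saddle point both come out a few kcal/mol too low relative to the separated molecules.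

What remains is where the step leads. The path closes with a reaction energy that comes to -34.1 kcal/mol between the minima at the two ends of the path, in electronic energy at B3LYP-D3(BJ)/def2-SVP in the gas phase. The step also shows a reaction energy that comes to -43.9 kcal/mol between the minima at the two ends of the path, in electronic energy at ωB97M-V/def2-TZVP//B3LYP-D3(BJ)/def2-SVP in the gas phase. Its overall balance stands at a reaction energy that comes to -52.2 kcal/mol between the separate, relaxed molecules of the two sides, in electronic energy at ωB97M-V/def2-TZVP//B3LYP-D3(BJ)/def2-SVP in the gas phase. The blind forecast of -42.0 kcal/mol for the reaction energy in electronic energy between the separate, relaxed molecules of the two sides at ωB97M-V/def2-TZVP//B3LYP-D3(BJ)/def2-SVP in the gas phase proved 10.2 kcal/mol too high.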